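Which atoms make up the ring in which the bonds change? The reaction as drawn names them: `CC(=O)[C:8](C)=[N+:5]=[N-:9].C/[N:1]=[CH:2]/CC(F)F>>CC(=O)[C@@:8]1(C)[N:5]=[N:9][N:1](C)[C@@H:2]1CC(F)F`. At the saddle point the reacting atoms C8, N5, N9, N1 and C2 form a ring of five atoms. Two bonds form, C8-C2 and N9-N1. C8-N5 drops to a single bond, and C2-N1 drops to a single bond as well. The step drawn here, read from left to right, is a 1,3-dipolar cycloaddition of a diazo compound to an imine.

What has to be known before a barrier can be quoted? The level, to begin with. The saddle point and the minima on both sides were optimised at B3LYP-D3(BJ)/def2-SVP, and every other level below is a single point on those structures. The setting, unless another is named: electronic energy, B3LYP-D3(BJ)/def2-SVP, the gas phase, with a barrier measured from the separated molecules.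

How high is the saddle point at the geometry's own level? The calculation gives a 19.3 kcal/mol barrier at B3LYP-D3(BJ)/def2-SVP in the gas phase, in electronic energy, above the separated molecules. And what separates the two ends of the step? The answer here is a reaction energy of -20.4 kcal/mol at B3LYP-D3(BJ)/def2-SVP in the gas phase, in electronic energy, between the separate, relaxed molecules of the two sides.

How much of this survives a change of level? Start with the B3LYP family, and ask what B3LYP/def2-SVP gives on the same basis set. The saddle point stands at a 30.2 kcal/mol barrier at B3LYP/def2-SVP//B3LYP-D3(BJ)/def2-SVP in the gas phase, in electronic energy, above the separated molecules. The two ends are separated by a reaction energy of -10.4 kcal/mol at B3LYP/def2-SVP//B3LYP-D3(BJ)/def2-SVP in the gas phase, in electronic energy, between the separate, relaxed molecules of the two sides. Set against B3LYP-D3(BJ)/def2-SVP, B3LYP/def2-SVP//B3LYP-D3(BJ)/def2-SVP raises the barrier, counted from the separated molecules, by 10.9 kcal/mol; both barriers are in electronic energy in the gas phase.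

What happens when only the basis set is changed? A single point on those structures yields a 17.6 kcal/mol barrier at B3LYP-D3(BJ)/6-31G(d)//B3LYP-D3(BJ)/def2-SVP in the gas phase, in electronic energy, above the separated molecules. For the two ends it yields a reaction energy of -20.8 kcal/mol at B3LYP-D3(BJ)/6-31G(d)//B3LYP-D3(BJ)/def2-SVP in the gas phase, in electronic energy, between the separate, relaxed molecules of the two sides. Set against B3LYP-D3(BJ)/def2-SVP, B3LYP-D3(BJ)/6-31G(d)//B3LYP-D3(BJ)/def2-SVP lowers the barrier, counted from the separated molecules, by 1.7 kcal/mol; both barriers are in electronic energy in the gas phase.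

A sceptic will now want another functional on the original basis set, and ωB97X-D/def2-SVP is that test. The saddle point stands at a 21.0 kcal/mol barrier at ωB97X-D/def2-SVP//B3LYP-D3(BJ)/def2-SVP in the gas phase, in electronic energy, above the separated molecules. Between the two ends lies a reaction energy of -28.2 kcal/mol at ωB97X-D/def2-SVP//B3LYP-D3(BJ)/def2-SVP in the gas phase, in electronic energy, between the separate, relaxed molecules of the two sides. Set against B3LYP-D3(BJ)/def2-SVP, ωB97X-D/def2-SVP//B3LYP-D3(BJ)/def2-SVP raises the barrier, counted from the separated molecules, by 1.7 kcal/mol; both barriers are in electronic energy in the gas phase.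

Two levels remain, both with another functional and the basis set def2-TZVP in their names. What does M06-2X/def2-TZVP say? Its single point carries a 25.3 kcal/mol barrier at M06-2X/def2-TZVP//B3LYP-D3(BJ)/def2-SVP in the gas phase, in electronic energy, above the separated molecules. The ends of the step stand apart by a reaction energy of -19.1 kcal/mol at M06-2X/def2-TZVP//B3LYP-D3(BJ)/def2-SVP in the gas phase, in electronic energy, between the separate, relaxed molecules of the two sides. Set against B3LYP-D3(BJ)/def2-SVP, M06-2X/def2-TZVP//B3LYP-D3(BJ)/def2-SVP raises the barrier, counted from the separated molecules, by 6.0 kcal/mol; both barriers are in electronic energy in the gas phase.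

And the last one, ωB97M-V/def2-TZVP? The saddle point there stands at a 22.7 kcal/mol barrier at ωB97M-V/def2-TZVP//B3LYP-D3(BJ)/def2-SVP in the gas phase, in electronic energy, above the separated molecules. The two ends are separated by a reaction energy of -23.5 kcal/mol at ωB97M-V/def2-TZVP//B3LYP-D3(BJ)/def2-SVP in the gas phase, in electronic energy, between the separate, relaxed molecules of the two sides. Set against B3LYP-D3(BJ)/def2-SVP, ωB97M-V/def2-TZVP//B3LYP-D3(BJ)/def2-SVP raises the barrier, counted from the separated molecules, by 3.4 kcal/mol; both barriers are in electronic energy in the gas phase.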